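Here is the step as drawn: `CC[C:1](=[CH2:8])[CH2:3][S@+:6](C)[CH2-:4]>>CC[C:1]([CH2:8][CH2:4][S:6]C)=[CH2:3]`.

The forecaster reasoned that the ylide carbon C4 would be the nucleophilic end of the molecule and would reach across to the terminal alkene carbon C8. On the left of the drawing, the positive sulfur S6 carries a methyl group, the negatively charged methylene C4 and the allylic methylene C3. C3 is joined to C1, which bears the ethyl group and the double bond to the terminal methylene C8. On the right stands a neutral sulfide. As drawn, C8-C4 forms and C3-S6 breaks, while C1-C3 rises to a double bond and C8-C1 drops to a single bond.

As drawn, from left to right, this step is a [2,3]-sigmatropic rearrangement of an allylic sulfonium or ammonium ylide.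

The forecaster pictured the five atoms C4, S6, C3, C1 and C8 closing into a cyclic transition state. With no acceptor group on C4, the ylide should be high in energy and reactive. The allylic carbon-sulfur bond should already be weak. The positive sulfur should also be a good leaving site. The forecaster argued that the two reacting ends would be held close. Entropy should then cost little. The forecaster judged that these features pointed to a low barrier. The step should also be strongly exergonic, because charge would be neutralized and the sulfonium center would become a neutral sulfide. The forecaster concluded that the transition state should lie early and look like the ylide. It reasoned that the breaking bond C3-S6 should be stretched only moderately at that point. The forecaster expected the forming bond C8-C4 to be still long there.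

Now to the calculation, and to the height of the climb from the ylide. The level is ωB97M-V/def2-TZVP//B3LYP-D3(BJ)/def2-SVP in the gas phase and the energies are given in free energy (low modes after Grimme, 1 atm), unless something else is named; a barrier is counted from the minimum at the reactant end of the path. For this ylide the calculation has a barrier of 7.5 kcal/mol in free energy (low modes after Grimme, 1 atm) above the minimum at the reactant end of the path at ωB97M-V/def2-TZVP//B3LYP-D3(BJ)/def2-SVP in the gas phase. The blind forecast of 14.0 kcal/mol for the barrier in free energy (low modes after Grimme, 1 atm) above the minimum at the reactant end of the path at ωB97M-V/def2-TZVP//B3LYP-D3(BJ)/def2-SVP in the gas phase came out 6.5 kcal/mol too high. The balance of the whole step comes to a -49.9 kcal/mol reaction energy in free energy (low modes after Grimme, 1 atm) between the minima at the two ends of the path at ωB97M-V/def2-TZVP//B3LYP-D3(BJ)/def2-SVP in the gas phase.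

Next come the two bonds that the step is about. The breaking bond goes from C3-S6 measuring 2.00 Å at the reactant end of the path to C3-S6 measuring 2.32 Å at the transition state. The forecast of 2.25 Å for C3-S6 came out 0.07 Å too short, which counts as a hit. The forming bond is the other length to read, with C8-C4 measuring 1.53 Å at the product end of the path and C8-C4 measuring 2.85 Å at the transition state. The forecast of 2.35 Å for C8-C4 came out 0.50 Å too short.

The motion across the saddle point comes with a single imaginary frequency of 205i cm-1. C8-C4 makes up 64% of the stretching of the two forming and breaking bonds in the imaginary mode, and C3-S6 makes up 36% of the stretching of the two forming and breaking bonds in the imaginary mode.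

How far have the bonds come at that point? By bond order is meant the Wiberg bond order in the IAO basis, by charge the IAO charge, at B3LYP-D3(BJ)/def2-SVP. The optimised structure there carries a bond order of 0.19 for C8-C4 at the transition state beside a bond order of 0.39 for C3-S6. Around the rest of the ring stand a bond order of 1.27 for C1-C3, a bond order of 1.68 for C8-C1 and a bond order of 1.37 for S6-C4. C8-C4 has made 15% of its change in bond order, and C3-S6 has made 39% of its change in bond order. At the transition state, C8-C4 is less advanced than C3-S6. The two forming and breaking bonds have made 27% of their change in bond order on average at the transition state. The same structure has a synchronicity of 0.55 at the transition state. The blind forecast that the transition state would be early holds: the transition state is early.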